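Which groups sit at the reacting atoms? Methanol, `[CH3:6][OH:1]`, has a single carbon, C6, which bears three hydrogens, H6 among them, and the oxygen O1, which bears H1. The aldehyde `C[C@@H]([CH:5]=[O:9])C(F)(F)F` has its carbonyl carbon C5 double-bonded to O9 and bearing one hydrogen. Next to C5 stands a stereocentre with a methyl group, a trifluoromethyl group and one hydrogen.

What does the reaction look like as drawn? It is `[CH3:6][OH:1].C[C@H](C(F)(F)F)[CH:5]=[O:9]>>[CH2:6]=[O:1].C[C@H](C(F)(F)F)[CH2:5][OH:9]`.

As drawn, from left to right, this step is an uncatalysed transfer of two hydrogens from an alcohol to a carbonyl group.

Which bonds break? Two, both in methanol: C6-H6 breaks and O1-H1 breaks.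

Which bonds form? Two, both in the aldehyde: H6-C5 forms at the carbonyl carbon and H1-O9 forms at the carbonyl oxygen.

What happens between carbon and oxygen? C6-O1 rises to a double bond, and C5-O9 drops to a single bond.

What is new in the products? Methanol has become formaldehyde, `[CH2:6]=[O:1]`, and the aldehyde has become the primary alcohol `C[C@@H]([CH2:5][OH:9])C(F)(F)F`, whose C5 now bears two hydrogens and whose O9 bears the former H1.

B3LYP-D3(BJ)/def2-SVP, gas phase, for energies, geometries and harmonic frequencies alike; in this class two molecules meet at the saddle point, and both barriers count from the separated molecules.

No vibration is ever at rest; what all of them keep at absolute zero is the zero-point energy, and its change enters the barrier.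

This step has an electronic barrier of 19.6 kcal/mol; with zero-point energy it stands at 17.5 kcal/mol: a correction of -2.1 kcal/mol.

Four in five of 131 counted steps of the class show a correction from -2.9 kcal/mol to -2.0 kcal/mol, median -2.4 kcal/mol; this step's correction lies inside that range.

The rule to carry over: electronic barrier less 2.4 kcal/mol gives the barrier with zero-point energy, within 0.5 kcal/mol for at least four in five counted steps.

Checked on this step itself: 17.2 kcal/mol from the rule, 17.5 kcal/mol from the calculation, a distance of 0.3 kcal/mol, inside the margin. B3LYP-D3(BJ)/def2-SVP puts this step's electronic barrier too low: on the same geometries ωB97M-V/def2-TZVP gives 29.0 kcal/mol.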